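`c1ccc([C:1]#[N+:4][CH2-:2])cc1.COCC[C:7]#[CH:3]>>COCC[C:7]1=[CH:3][C:1](c2ccccc2)=[N:4][CH2:2]1`

`c1ccc([C:1]#[N+:4][CH2-:2])cc1.FC(F)(F)OC[C:7]#[CH:3]>>FC(F)(F)OC[C:7]1=[CH:3][C:1](c2ccccc2)=[N:4][CH2:2]1`

As drawn, from left to right, either reaction is a 1,3-dipolar cycloaddition of a nitrile ylide to an alkyne.

The methoxymethyl member and the trifluoromethoxy member share one dipole, a nitrile ylide with a phenyl ring on C1. Its chain runs from C1 through N4 to the methylene end C2. As drawn, C1 and N4 are joined by a triple bond, N4 carries the formal positive charge and C2 the formal negative one. The partner in each member is a terminal alkyne: C3 bears a hydrogen and C7 bears a methylene carbon. In both reactions two bonds form, C1-C3 and C2-C7. The C3-C7 triple bond of the alkyne is a double bond in the product, and the carbon-nitrogen triple bond of the ylide is a double bond there too. No bond breaks as drawn.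

The one change lies on the alkyne, on the methylene carbon attached to C7. In the methoxymethyl member that carbon bears a methoxymethyl group; in the trifluoromethoxy member it bears a trifluoromethoxy group, bonded through its oxygen. The changed group thus stands on an atom next to a reacting atom, and none of its own atoms gains or loses a bond. Each product is a five-membered ring holding one nitrogen atom. Around that ring lie C1 with its phenyl ring, C3 with its hydrogen, C7 with the side chain, the methylene carbon C2 and N4.

For either member a barrier is the height above the separated molecules; which barrier is the lower is said only for gaps over 1.0 kcal/mol; each structure is the one optimised at B3LYP-D3(BJ)/def2-SVP, whatever the level of its energy; electronic energy and the gas phase apply to every barrier here.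

At B3LYP-D3(BJ)/def2-SVP, the methoxymethyl member has a barrier of 8.1 kcal/mol and the trifluoromethoxy member one of 2.2 kcal/mol; the gap is 5.9 kcal/mol, and the lower barrier is the trifluoromethoxy member's.

The methoxymethyl member's barrier stands at 10.0 kcal/mol and the trifluoromethoxy member's at 3.6 kcal/mol at B3LYP-D3(BJ)/def2-TZVP: the two lie 6.4 kcal/mol apart, and the trifluoromethoxy member has the lower barrier.

The barriers move by +1.9 kcal/mol for the methoxymethyl member and by +1.4 kcal/mol for the trifluoromethoxy member between B3LYP-D3(BJ)/def2-SVP and B3LYP-D3(BJ)/def2-TZVP; with its sign, as the trifluoromethoxy member's barrier less the methoxymethyl member's, the gap reads -5.9 kcal/mol and then -6.4 kcal/mol: a move of 0.5 kcal/mol.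

Taking the counted pairs of the class together, 136 pairs of 153 reactions, 1.6 kcal/mol is the median size of a barrier's move and 0.3 kcal/mol that of a gap's; eight of ten gaps move by 0.6 kcal/mol or less; the order that is called at B3LYP-D3(BJ)/def2-SVP, in 99 pairs, stands at B3LYP-D3(BJ)/def2-TZVP in 87, is turned round in none and is too close to call in 12; this pair is among those counted.

When a further pair of the class is taken up, what the gap is at B3LYP-D3(BJ)/def2-SVP serves as the estimate at B3LYP-D3(BJ)/def2-TZVP, and eight of ten stay within 0.6 kcal/mol of that; a barrier by itself moves by 1.6 kcal/mol in the median, at least twice as far as a gap (0.3 kcal/mol); how true either level is lies outside these numbers.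

The gap of this pair moves by 0.5 kcal/mol, which lies within the 0.6 kcal/mol that covers eight cases of ten; the trifluoromethoxy member has the lower barrier at B3LYP-D3(BJ)/def2-SVP and at B3LYP-D3(BJ)/def2-TZVP alike: the order holds.

How often such an estimate holds was counted on some computed cases of the class; for further cases it may hold less often.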